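The ring of `CO[C:3]1=[CH:5][C:9](=O)[C@H:2]1OC(C)(C)C` carries a tert-butoxy group on C2 and a methoxy group on C3, while C9, the ketone carbon, is bonded to C2 and C5. The drawn ring has four members. The change to ask about is `CO[C:3]1=[CH:5][C:9](=O)[C@H:2]1OC(C)(C)C>>CO/[C:3]([CH:5]=[C:9]=O)=[CH:2]\OC(C)(C)C`. The step drawn here, read from left to right, is an electrocyclic ring opening of a cyclobutenone to a vinylketene. Read against the drawing, C9-C2 breaks, C9-C5 rises to a double bond, C3-C2 rises to a double bond, and C5-C3 drops to a single bond.

What might the two oxygen groups do to this change? The forecaster pictured the tert-butoxy group on C2 turning outward as the ring opens. It reasoned that this oxygen would ease the passage by donating into the breaking bond. The forecaster reasoned that the methoxy group on C3 would help the product somewhat more than the reactant. It expected both groups to pull the barrier well below that of the unsubstituted ring. The forecaster judged the parent opening to be slightly uphill. It expected the two groups to tilt the step toward thermoneutrality.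

Before any of this can be tested, what kind of energy is meant, and counted from where? What follows is electronic energy at ωB97M-V/def2-TZVP on geometries from B3LYP-D3(BJ)/def2-SVP in the gas phase wherever nothing else is named, with each barrier counted from the reactant at its lowest located minimum. How high is the saddle point? The calculation gives a 23.8 kcal/mol barrier in electronic energy above the reactant at its lowest located minimum at ωB97M-V/def2-TZVP//B3LYP-D3(BJ)/def2-SVP in the gas phase. The blind forecast of 24.0 kcal/mol for the barrier in electronic energy above the reactant at its lowest located minimum at ωB97M-V/def2-TZVP//B3LYP-D3(BJ)/def2-SVP in the gas phase came out 0.2 kcal/mol too high, which counts as a hit.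

Does a vibrating molecule meet that same height? The vibrations bring a 21.9 kcal/mol barrier in electronic energy with zero-point energy above the reactant at its lowest located minimum at ωB97M-V/def2-TZVP//B3LYP-D3(BJ)/def2-SVP in the gas phase. The next kind of energy brings a 22.0 kcal/mol barrier in enthalpy above the reactant at its lowest located minimum at ωB97M-V/def2-TZVP//B3LYP-D3(BJ)/def2-SVP in the gas phase. Then comes a 21.4 kcal/mol barrier in free energy (harmonic, 1 atm) above the reactant at its lowest located minimum at ωB97M-V/def2-TZVP//B3LYP-D3(BJ)/def2-SVP in the gas phase. Does the treatment of the softest modes change this? The alternative count shows a 21.6 kcal/mol barrier in free energy (low modes after Grimme, 1 atm) above the reactant at its lowest located minimum at ωB97M-V/def2-TZVP//B3LYP-D3(BJ)/def2-SVP in the gas phase.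

Which reference stands behind these free energies? The standard state of a free energy is the reference at which each species is counted, either a fixed pressure of gas or a fixed concentration of dissolved substance. On the concentration reference, the harmonic count shows a 21.4 kcal/mol barrier in free energy (harmonic, 1 M) above the reactant at its lowest located minimum at ωB97M-V/def2-TZVP//B3LYP-D3(BJ)/def2-SVP in the gas phase. The low-mode count shows a 21.6 kcal/mol barrier in free energy (low modes after Grimme, 1 M) above the reactant at its lowest located minimum at ωB97M-V/def2-TZVP//B3LYP-D3(BJ)/def2-SVP in the gas phase.

From where is the climb counted? The minimum at the reactant end of the path is a starting point of its own, and from it the climb comes out as a 23.8 kcal/mol barrier in electronic energy above the minimum at the reactant end of the path at ωB97M-V/def2-TZVP//B3LYP-D3(BJ)/def2-SVP in the gas phase.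

Where does the step lead? The path ends with a 6.5 kcal/mol reaction energy in electronic energy between the minima at the two ends of the path at ωB97M-V/def2-TZVP//B3LYP-D3(BJ)/def2-SVP in the gas phase. The geometry method gives a 5.4 kcal/mol reaction energy in electronic energy between the minima at the two ends of the path at B3LYP-D3(BJ)/def2-SVP in the gas phase. The separate molecules show a 5.7 kcal/mol reaction energy in electronic energy between the separate, relaxed molecules of the two sides at ωB97M-V/def2-TZVP//B3LYP-D3(BJ)/def2-SVP in the gas phase. As for the balance of the two sides, the blind forecast of 1.0 kcal/mol for the reaction energy in electronic energy between the separate, relaxed molecules of the two sides at ωB97M-V/def2-TZVP//B3LYP-D3(BJ)/def2-SVP in the gas phase came out 4.7 kcal/mol too low.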